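`[CH3:3][OH:7].C[C:1](CCC#N)=[O:6]`

The bonds H3-C1 and H7-O6 have to be made, and H3-C3 and O7-H7 have to be broken, in the reaction `[CH3:3][OH:7].C[C:1](CCC#N)=[O:6]>>[CH2:3]=[O:7].C[C@H:1](CCC#N)[OH:6]`. The step drawn here, read from left to right, is an uncatalysed transfer of two hydrogens from an alcohol to a carbonyl group. The alcohol is methanol, `[CH3:3][OH:7]`: C3 bears H3 and two further hydrogens, and O7 bears H7. The carbonyl partner is the ketone `C[C:1](=[O:6])CCC#N`, whose carbonyl carbon C1 bears a methyl group and a two-carbon chain that ends in a cyano group, with O6 as its carbonyl oxygen. H3 passes from C3 to C1, and H7 passes from O7 to O6. C3-O7 rises to a double bond, which gives formaldehyde, `[CH2:3]=[O:7]`. C1-O6 drops to a single bond, which gives the alcohol `C[C@@H:1]([OH:6])CCC#N`. In this product C1 bears four different groups, namely the former H3, the hydroxyl oxygen O6, the methyl group and the chain, and it is drawn with one configuration. The geometries are those optimised in the gas phase, and a solvent model enters by single-point energies on them; as its zero a barrier has the separated molecules; the level is B3LYP-D3(BJ)/def2-SVP throughout, and the kind of energy is electronic. For this step a barrier of 23.3 kcal/mol in the gas phase stands beside one of 25.3 kcal/mol in a conductor-like polarizable continuum model of toluene: the change of medium shifts the barrier by +2.0 kcal/mol. With 249 steps of this class counted, this change of medium moves the barrier by +1.4 kcal/mol in the median; +1.0 kcal/mol to +1.7 kcal/mol covers eight of ten steps; this step, itself counted, lies above that span. When a further step of the class is taken up, add 1.4 kcal/mol to its barrier in the gas phase to estimate the one in the conductor-like model of toluene, in most cases within 0.4 kcal/mol, the span's greatest distance from the median; the margin speaks of the shift alone and leaves open whether the continuum model is right. On the present step 23.3 kcal/mol plus 1.4 kcal/mol comes out at 24.7 kcal/mol, and the calculation in the conductor-like model of toluene has 25.3 kcal/mol; the gap, 0.6 kcal/mol, lies outside the margin; with nothing added the gap would be 2.0 kcal/mol.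

How often such an estimate holds was counted on some computed cases of the class; for further cases it may hold less often.

This step's gas-phase barrier is better taken from ωB97M-V/def2-TZVP, which on the same geometries gives 32.6 kcal/mol.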